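Student: How high is the barrier of this step, and how long is the new bond at its transition state? `c12nccc3-c4ccccc4NC(=O)c(c(OC[CH:4]=[CH2:6])[c:9]c1)c23>>N1c2ccccc2-c2c3c(C1=O)c1[c:9]([C@H:4]([CH2:6])CO1)cc3ncc2`

Tutor: Which carbon of the allyl group ends up bonded to C9, and what becomes of the double bond there? Let us read the drawing slowly. The drawing shows a five-membered ring closure by an aryl radical onto an allyl group. On the left, C9 is a ring carbon that carries the radical. Its neighbour in the ring bears the oxygen, and the oxygen carries a methylene group joined to C4. C4 is the inner carbon of the double bond, and C6 is the terminal carbon. On the right, C4-C9 forms, and C6-C4 becomes a single bond. The radical now stands on C6, a methylene group outside the new ring, and C4 has become a ring atom. Nothing drawn breaks. That leaves two questions for the transition state. How close are C4 and C9 there? How much has the C6-C4 bond stretched?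

The transition state shows C4-C9 measuring 2.33 Å in the transition state and C6-C4 at 1.34 Å at the saddle. To judge those lengths, set them beside the other two pictures. The double bond appears as C6-C4 at 1.32 Å at the reactant end. On the other side of the step stand C4-C9 at 1.52 Å at the path's end and C6-C4 at 1.49 Å at the product end of the path.

Now for the height. For the energies, note that the measure is gas-phase free energy (1 atm, 298 K, low modes treated after Grimme), from the minimum at the start of the path. Behind both energies and geometries stands OrbMol v2, which is a neural network potential. How high is the step, then? This closure has a barrier that comes to 3.4 kcal/mol. And where does the step finish? The answer is a reaction energy of -34.3 kcal/mol between the path's two minima. A single starting conformer lies behind the barrier. The potential stands in for ωB97M-V with def2-TZVPD.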